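The forecaster saw the drawn structures, the bonds that change, the level and the medium, and no number of the calculation. The reaction is `C[NH:5]/[N:3]=[CH:9]\[NH2:8]>>C[N:5]=[N+:3]=[CH-:9].[NH3:8]`. In the reactant `C[NH:5]/[N:3]=[CH:9]\[NH2:8]` the atom N5 carries a methyl group and the hydrogen H5, N3 is doubly bonded to C9, and C9 carries the amino nitrogen N8. N5-H5 breaks, N8-H5 forms and N8-C9 breaks. The products are `[CH-]=[N+]=NC` and ammonia, `N`. The reacting atoms form a ring of five atoms at the transition state.

What did the forecaster make of the leaving group? The forecaster judged ammonia to be a poor one. It reasoned that N8 would take the electron pair from C9 only once a proton reached it. The forecaster thought that the proton would arrive only while the bond to carbon was already breaking.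

What did it make of the product? The forecaster pictured a high-energy species with negative charge on carbon, set against a positive central nitrogen. It reasoned that the step should therefore cost much energy and that the transition state should look like the product. The methyl group on N5 was thought to help too weakly to offset this cost. From this the forecaster expected a barrier above that of ordinary pericyclic hydrogen shifts. It also expected N8-C9 to be stretched past a normal single bond and N8-H5 to be close to formed.

Where does the hydrogen stand at the saddle point? The optimised structure has an N8-H5 distance of 1.03 Å at the transition state, beside an N5-H5 distance of 2.16 Å. The forecast of 1.25 Å for N8-H5 is 0.22 Å longer than the calculated value.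

How long is the bond between carbon and the leaving nitrogen? At the start there is an N8-C9 distance of 1.39 Å at the reactant end of the path, and the saddle point shows an N8-C9 distance of 2.07 Å at the transition state. On this length, the forecast of 2.00 Å for N8-C9 is 0.07 Å shorter than the calculated value and counts as a hit.

How far have the bonds come? For what comes next, charges are IAO charges and bond orders are Wiberg bond orders in the IAO basis, at B3LYP-D3(BJ)/def2-SVP. In these terms N8-H5 stands at 93% of its change in bond order at the transition state, and N8-C9 stands at 72% of its change in bond order. For the third bond, N5-H5 stands at 95% of its change in bond order. On average the three forming and breaking bonds stand at 87% of their change in bond order. As to the place of the saddle point on the path, the blind forecast that the transition state would be late holds: this is a late transition state.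

Which motion carries the molecule over the top? The saddle point has a single imaginary frequency of 303i cm-1, and of the stretching of the three forming and breaking bonds in the imaginary mode, N8-C9 makes up 81%.

How high is the climb? A convention comes before the energies: the level is M06-2X/def2-TZVP//B3LYP-D3(BJ)/def2-SVP in the gas phase and the energies are given in electronic energy, unless something else is named; a barrier is counted from the minimum at the reactant end of the path. Between the two ends of the path the calculation finds a 45.9 kcal/mol reaction energy in electronic energy between the minima at the two ends of the path at M06-2X/def2-TZVP//B3LYP-D3(BJ)/def2-SVP in the gas phase. The other two levels give a 54.4 kcal/mol barrier in electronic energy above the minimum at the reactant end of the path at B3LYP-D3(BJ)/def2-SVP in the gas phase and a 59.3 kcal/mol barrier in electronic energy above the minimum at the reactant end of the path at ωB97M-V/def2-TZVP//B3LYP-D3(BJ)/def2-SVP in the gas phase. The climb itself comes out as a 60.5 kcal/mol barrier in electronic energy above the minimum at the reactant end of the path at M06-2X/def2-TZVP//B3LYP-D3(BJ)/def2-SVP in the gas phase. The blind forecast of 49.0 kcal/mol for the barrier in electronic energy above the minimum at the reactant end of the path at M06-2X/def2-TZVP//B3LYP-D3(BJ)/def2-SVP in the gas phase lies 11.5 kcal/mol under the calculated value.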